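The drawn structures come first: `C(N(c1ccc(NC(OCc2ccccc2)=O)cc1)Cc1ccc(cc1)F)[C:9]#[CH:2].C1CCCC(C1)[N:1]=[N+:3]=[N-:7]>>c1cc(ccc1CN(C[c:9]1[cH:2][n:1](C2CCCCC2)[n:3][n:7]1)c1ccc(NC(OCc2ccccc2)=O)cc1)F`. What can be read from them with certainty? The substrate carries a terminal alkyne, C9 triple-bonded to C2, and C9 is joined through a methylene to an amine nitrogen. In the cyclohexyl azide the cyclohexyl ring stands on N1, and N3 and N7 complete the azide chain. Bonds C2-N1 and C9-N7 form, and in the product the atoms C2, N1, N3, N7 and C9 make up the triazole ring.

The reaction is a cycloaddition of an azide to a terminal alkyne that gives the 1,4-triazole.

What has to be known beyond the drawing? Two things above all: how high the barrier is, and how long the forming bonds are at the transition state. The forecaster had the structures, the changing bonds, the method and the questions, and no number. The forecaster reasoned that both partners would have to bend out of their nearly straight shapes. It thought this distortion would be the main cost. The forecaster judged that neither partner was activated. It expected a barrier close to that of a plain alkyl azide with a plain alkyne. The forecaster reasoned that the binding of the two partners should add a little to that barrier. For the geometry, the forecaster pictured a mildly uneven transition state. It argued that the cyclohexyl group on N1 and the electrophilic character of N7 should favour C9-N7 over C2-N1. The forecaster also argued that C9, as the substituted alkyne carbon, should stabilise developing positive character. It therefore expected C9-N7 to be the shorter of the two forming bonds.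

What stands behind the numbers that can test this? The source of the geometries and energies is the neural network potential OrbMol v2. The potential imitates ωB97M-V/def2-TZVPD. Geometries and energies both carry a correction from a small network taught on like steps at the potential's target DFT level. One convention has to be fixed before any energy: gas-phase electronic energy is meant, counted from the complex of both partners.

What does the step cost? The computation shows a 24.7 kcal/mol barrier. On that height, the blind forecast of 23.0 kcal/mol for the barrier turned out 1.7 kcal/mol too low. The barrier is counted from a single arrangement and conformer of the partners, and a lower one is not ruled out.

And what is the balance of the whole step? It has a -69.6 kcal/mol reaction energy between the path's two minima. What do the finished bonds look like, as a yardstick for the geometry? The new bonds show a C2-N1 distance of 1.35 Å at the path's product end and C9-N7 measuring 1.36 Å at the path's end.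

Bond orders come next, and GFN2-xTB yielded both the charges and the Wiberg bond orders. What has become of the alkyne and azide bonds at the saddle point? The computed structure has C2-C9 with a bond order of 2.58 in the transition state, N1-N3 with a bond order of 1.46 and N3-N7 with a bond order of 2.10. And the forming bonds? The same structure has C2-N1 with a bond order of 0.28 and C9-N7 with a bond order of 0.26.

That leaves the distances at the saddle point, taken one bond at a time. The optimised structure has C2-N1 of length 2.09 Å at the transition state. The forecast of 2.20 Å for C2-N1 came out 0.11 Å too long. The partner bond appears as C9-N7 measuring 2.19 Å in the transition state. The forecast of 2.13 Å for C9-N7 was 0.06 Å too short. The expectation that C9-N7 would be the shorter of the two forming bonds did not hold.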